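`COC(=O)[C@@]1(SC)C[C@H:7]2[N:4]=[N:3][C@@H:1]1[CH:8]=[N:5]2`

I read the drawing first. C1 carries one hydrogen, and its neighbour is the quaternary carbon with the ester group and the methylthio group. C8 is the imine carbon next to C1, double-bonded to N5. C7 carries one hydrogen and sits between a methylene carbon and N5. N3 and N4 are joined by a double bond, and they bridge C1 and C7. I write the step out: `COC(=O)[C@@]1(SC)C[C@H:7]2[N:4]=[N:3][C@@H:1]1[CH:8]=[N:5]2>>COC(=O)[C@@]1(SC)C[CH:7]=[N:5][CH:8]=[CH:1]1.[N:3]#[N:4]`. As drawn, from left to right, this step is a retro-Diels-Alder loss of dinitrogen from the bridged adduct of an azine and an alkene or allene.

I name what changes. C1-N3 breaks. N4-C7 breaks. N3-N4 rises to a triple bond, and N3 and N4 leave as dinitrogen. C1-C8 rises to a double bond. C7-N5 rises to a double bond. N5-C8 drops to a single bond. The ring that stays has six atoms.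

Now what one would expect from these structures. The forecaster reasoned that two weak carbon-nitrogen bonds would be traded for the triple bond of dinitrogen. It argued that the ring left behind would gain conjugation. The forecaster concluded that so large a driving force should place the transition state early. The two breaking bonds were expected to differ. The forecaster expected C1-N3 to change ahead of N4-C7. It reasoned that loosening C1-N3 should push electron density into the C8-N5 imine, with help from the ester group on the neighbouring carbon. It judged that N4-C7 would have less to gain from early stretching. The forecaster expected one transition state and one stage, with no intermediate. It pictured that the second bond would follow once the first was on its way. The forecaster judged that the loss of dinitrogen would be easy but would still have a barrier.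

Now I walk the path. Unless something else is named, an energy here is an electronic energy at B3LYP-D3(BJ)/def2-SVP in the gas phase and a barrier is counted from the minimum at the reactant end of the path. By bond order is meant the Wiberg bond order in the IAO basis, by charge the IAO charge. I look at C1-N3 and N4-C7. At 25% of the stretch of the path in which the bonds change, the electronic energy at B3LYP-D3(BJ)/def2-SVP in the gas phase is 7.2 kcal/mol above the minimum at the reactant end of the path, with C1-N3 at 1.87 Å (bond order 0.57), N4-C7 at 1.75 Å (0.63).

Where does the transition state lie? 26% of the stretch of the path in which the bonds change lies before the transition state. The blind forecast that the transition state would be early holds: at the transition state the two breaking bonds stand, on average, at 38% of their change in bond order; under 40% counts as early and over 60% as late, so it is early; the per cent of the stretch measures something else, the place on the way.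

How high is the barrier? The calculation gives a barrier that comes to 10.7 kcal/mol above the minimum at the reactant end of the path, in electronic energy at ωB97M-V/def2-TZVP//B3LYP-D3(BJ)/def2-SVP in the gas phase. Beside it stands a barrier that comes to 7.2 kcal/mol above the minimum at the reactant end of the path, in electronic energy at B3LYP-D3(BJ)/def2-SVP in the gas phase. The blind forecast of 22.0 kcal/mol for the barrier in electronic energy above the minimum at the reactant end of the path at B3LYP-D3(BJ)/def2-SVP in the gas phase lies 14.8 kcal/mol over the calculated value.

Do C1-N3 and N4-C7 change together or one after the other? C1-N3 is half changed at 32% of the stretch of the path in which the bonds change, and N4-C7 is half changed at 36% of that stretch. The blind forecast that C1-N3 would change before N4-C7 along the path stays open: the calculation does not settle it.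

How many stages are there? The forecast that the path would run in one stage holds: the path has a single stage.

I look again at C1-N3 and N4-C7. At 75% of the stretch of the path in which the bonds change, the electronic energy at B3LYP-D3(BJ)/def2-SVP in the gas phase is 13.5 kcal/mol below the minimum at the reactant end of the path, with C1-N3 at 2.34 Å (bond order 0.10), N4-C7 at 2.29 Å (0.11). The path goes on beyond the point at 75% of that stretch: the energy there is still 22.0 kcal/mol above the minimum at the product end of the path. The step carries a -35.5 kcal/mol reaction energy between the minima at the two ends of the path, in electronic energy at B3LYP-D3(BJ)/def2-SVP in the gas phase.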